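How high is the barrier to turning the acetyl group on this ring? Here is the molecule: `c1(N2C[C@H:5]([N:4]([C:2](=[O:3])[CH3:1])[CH2:6]C2)c2c(OC)cc(cc2)F)n(c(=O)cc(-c2ccncc2)n1)C`. Both geometries and energies stem from a neural network potential, OrbMol v2. The ring is a piperazine, and its N4 carries the acetyl group, made of carbonyl carbon C2, oxygen O3 and methyl carbon C1. No bond forms or breaks: this is a rotation around the carbon-nitrogen bond in a tertiary amide. On one flank of N4 sits C5, a stereocentre in the ring that carries a phenyl group with methoxy and fluoro substituents. On the other flank sits C6, a plain ring methylene. The far ring nitrogen holds a methylated pyrimidinone, which in turn carries a pyridine.

The drawing leaves several things open. Which flank faces O3 at each end of the turn? How far does the carbonyl swing? What happens to the C2-N4 bond on the way over, and to the shape at N4? Do the other bonds of the acetyl group take part? How do the two ends compare in energy?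

Start with the two ends. In the first minimum C5 stands on the side of O3, and in the second minimum C6 does. The swing can be followed through a pair of torsions. The torsion O3-C2-N4-C6 goes from about 145° in the first minimum to 48° at the transition state and to about -20° in the second minimum. In the first minimum the torsion O3-C2-N4-C5 is about 5°, at the transition state -72°, in the second minimum about -165°. At the saddle point C5 and C6 straddle the carbonyl plane and lean toward O3.

Now the axis and its nitrogen. At the transition state C2-N4 comes to 1.46 Å; it is 1.39 Å in the first minimum and 1.39 Å in the second minimum. The total of the bond angles around N4 goes from 347° in the first minimum to about 330° at the transition state and to 352° in the second minimum. The remaining acetyl bonds come next. C2-O3 moves from 1.21 Å through 1.20 Å in the transition structure to 1.22 Å. C2-C1 runs from 1.51 Å through 1.50 Å in the transition state to 1.51 Å.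

The potential imitates ωB97M-V/def2-TZVPD. Now for the energies along this path. Energies are gas-phase electronic energy, measured from the starting minimum. The turn from the first minimum meets a barrier of 9.7 kcal/mol. The path started from a single initial conformer. The end minus the start is 0.1 kcal/mol, too little to call one the lower. Only one of the two ways over the top was followed.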